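Bonds to settle in `N[CH:5]([NH2:7])[CH:9](O)[CH:6]=[CH2:3]>>O/[CH:9]=[CH:6]\[CH3:3].[H]/[N:7]=[CH:5]/N`: C3-H7 forms, N7-H7 breaks and C9-C5 breaks. A carbon-hydrogen bond forms, a carbon-carbon bond breaks, a hydrogen-nitrogen bond breaks, a carbon-carbon single bond becomes a double bond, a carbon-nitrogen single bond becomes a double bond and a carbon-carbon double bond becomes a single bond: this pattern the step shares with the other members of its class, steps that start from one molecule, all from two public data sets, all recomputed alike. The class takes in which changing bonds share an atom and leaves out all else in a structure; in size the members go up to 10 non-hydrogen atoms.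

Notes on the drawing: the reactant is one open chain of four carbons, C5, C9, C6 and C3. C5 carries two amino groups, one of them through N7, and one hydrogen. C9 carries a hydroxyl group and one hydrogen, and it links C5 to the vinyl end, C6 and C3. C3 is the terminal methylene, with two hydrogens. N7 carries two hydrogens, and one of them is H7, the atom that has to travel. H7 leaves N7 for C3. The chain comes apart into two molecules. C5-N7 rises to a double bond, C9-C6 rises to a double bond, and C6-C3 drops to a single bond. At the saddle point the reacting atoms form a ring of six atoms: H7, N7, C5, C9, C6 and C3. New in the products: C3 is a methyl end in an enol whose hydroxyl group sits on C9, and C5, bearing an amino group and one hydrogen, is the central carbon of an amidine with one hydrogen on N7.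

Counted from the minimum at the reactant end of the path: electronic energies, gas phase, geometries from B3LYP-D3(BJ)/def2-SVP throughout. This step's barrier is 48.1 kcal/mol at M06-2X/def2-TZVP and 50.1 kcal/mol at ωB97M-V/def2-TZVP: it moves by +2.0 kcal/mol. Over 62 steps of the class, computed alike, that change has a median of +1.4 kcal/mol; its middle eight tenths run from -0.2 kcal/mol to +2.1 kcal/mol: this step lies inside that span. Here the allowance outweighs the class's median move, +1.4 kcal/mol; for a next step computed alike expect the barrier at ωB97M-V/def2-TZVP within 1.6 kcal/mol of its barrier at M06-2X/def2-TZVP plus the class's median: in the class itself that held for eight of ten or more of the steps. Left as it stands, this step's 48.1 kcal/mol at M06-2X/def2-TZVP lies 2.0 kcal/mol from its barrier at ωB97M-V/def2-TZVP; with the median added the sum reads 49.5 kcal/mol and misses by 0.6 kcal/mol: within the allowance. The 62 steps counted include this step.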